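The groups at the reacting atoms can be read off the drawing of the step, `C/[CH:2]=[CH:9]/N.N[CH:7]=[O:6]>>C[C@H:2]1[O:6][C@@H:7](N)[C@@H:9]1N`. The steps of one class all share one pattern of changing bonds between the same elements; in this step a carbon-carbon bond forms, a carbon-oxygen bond forms, a carbon-carbon double bond becomes a single bond and a carbon-oxygen double bond becomes a single bond; the members are steps that start from two molecules, taken from a public data set and computed anew. The sorting looks at the changing bonds and at which of them share an atom, at nothing beyond in the molecules; the members hold up to 10 non-hydrogen atoms. One reactant, `C/[CH:2]=[CH:9]/N`, is a three-carbon alkene with its double bond between C2 and C9. C2 carries a methyl group and one hydrogen; C9 carries an amino group and one hydrogen, and the two groups stand trans across the double bond as drawn. The other reactant, `N[CH:7]=[O:6]`, is formamide: C7 carries an amino group and one hydrogen and is double-bonded to O6. C9-C7 forms between the alkene end that bears the amino group and the carbonyl carbon, and C2-O6 forms between the end that bears the methyl group and the carbonyl oxygen. C9-C2 drops to a single bond and C7-O6 drops to a single bond. At the saddle point C2, C9, C7 and O6 form a ring of four atoms. The product, `C[C@H:2]1[O:6][C@@H:7](N)[C@@H:9]1N`, is an oxetane: a four-membered ring of O6 and three carbons, with the methyl group on C2, an amino group each on C7 and C9, and a defined configuration drawn at all three ring carbons. On geometries from B3LYP-D3(BJ)/def2-SVP throughout: electronic energies in the gas phase, with barriers from the separated molecules. Between B3LYP-D3(BJ)/def2-SVP and ωB97M-V/def2-TZVP this step's barrier moves by +0.7 kcal/mol: from 61.7 kcal/mol to 62.4 kcal/mol. Its class, 193 steps computed alike, has a median of +1.0 kcal/mol for that change, with eight of ten from -0.5 kcal/mol to +3.1 kcal/mol: this step lies inside that span. Here the allowance outweighs the class's median move, +1.0 kcal/mol; take the barrier at B3LYP-D3(BJ)/def2-SVP of a next step computed alike and add the median of its class; the barrier at ωB97M-V/def2-TZVP should lie within 2.1 kcal/mol of that: in the class itself that held for eight of ten or more of the steps. With nothing added this step's barrier at B3LYP-D3(BJ)/def2-SVP lies 0.7 kcal/mol from the one at ωB97M-V/def2-TZVP; the class's median brings it to 62.7 kcal/mol, which is 0.3 kcal/mol off: within the allowance. This step is one of the 193 steps counted.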